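Start with the drawing, and with what sits on and next to the reacting atoms: `O=c1o[c:6](C(F)(F)F)[cH:1][cH:5][cH:7]1.CO[C:3]#[CH:4]>>CO[C:3]1=[CH:4][C@@H:7]2C(=O)O[C@@:6]1(C(F)(F)F)[CH:1]=[CH:5]2`. As drawn, from left to right, this step is a Diels-Alder reaction of a 2-pyrone with an alkyne. What does C6 carry? It carries the trifluoromethyl group, and it is bonded to the ring oxygen of the pyrone, `O=c1[cH:7][cH:5][cH:1][c:6](C(F)(F)F)o1`. And C7, at the other end of the carbon chain C6, C1, C5, C7? It bears one hydrogen and stands next to the carbonyl carbon, which closes the ring through that same oxygen. Now the alkyne, `[CH:4]#[C:3]OC`: C3 carries the methoxy group, C4 carries one hydrogen, and the two are joined by a triple bond.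

What do you find on the right? You find one molecule, `CO[C:3]1=[CH:4][C@H:7]2[CH:5]=[CH:1][C@:6]1(C(F)(F)F)OC2=O`, a bicyclic lactone. Which bonds are new? There are two: C7-C4 forms, and C6-C3 forms. Which bonds are gone? None: every pair of atoms bonded on the left is still bonded on the right. What you do see is a redistribution of double bonds. C1-C6 drops to a single bond, C7-C5 drops to a single bond, and C5-C1 rises to a double bond. C4-C3 is drawn as a double bond in the product. C6 and C7 are now the two bridgeheads, and three bridges of two atoms each run between them: C3 and C4, C1 and C5, and the ring oxygen with the carbonyl carbon.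

The comparison is of electronic energies in the gas phase; reaction energies are differences between the separate, relaxed molecules of the two sides; the geometries come from B3LYP-D3(BJ)/def2-SVP and stay the same at both levels. This step's reaction energy is -38.2 kcal/mol at B3LYP/def2-SVP and -46.9 kcal/mol at B3LYP-D3(BJ)/def2-SVP; the shift is -8.7 kcal/mol. In this class, with 389 steps counted, the shift has its median at -9.0 kcal/mol; -10.6 kcal/mol to -7.8 kcal/mol holds eight of ten; this step is among those counted and lies inside that span. As to a further step of the class, the estimate of the reaction energy at B3LYP-D3(BJ)/def2-SVP is the value at B3LYP/def2-SVP less 9.0 kcal/mol, give or take 1.6 kcal/mol, as far as that span reaches from the median; it is the shift's spread that the margin measures: how near either level comes to the true value is another matter. For this step the rule yields -38.2 kcal/mol less 9.0 kcal/mol, that is -47.2 kcal/mol; at B3LYP-D3(BJ)/def2-SVP the calculation gives -46.9 kcal/mol, 0.3 kcal/mol away, inside the margin.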